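The azide `C[N:7]=[N+:8]=[N-:4]` carries a methyl group on N7. Its central nitrogen N8 bears no group, and its terminal nitrogen N4 stands bare. The alkyne `N#Cc1cccc([C:9]#[CH:1])c1` has two unlike ends: C9 bears the benzene ring, which holds a cyano group in the meta position, and C1 bears a hydrogen. Each partner thus brings one substituted end and one open end to the reaction.

Which ends can meet? There are two ways of pairing them, and each way forms two new bonds. N8 takes no new bond on either path and stays between N7 and N4.

One way joins the substituted carbon to the substituted nitrogen. There N7-C9 and N4-C1 form, as in `C[N:7]=[N+:8]=[N-:4].N#Cc1cccc([C:9]#[CH:1])c1>>C[n:7]1[n:8][n:4][cH:1][c:9]1-c1cccc(C#N)c1`, and the product is `C[n:7]1[n:8][n:4][cH:1][c:9]1-c1cccc(C#N)c1`. The other way joins the substituted carbon to the terminal nitrogen. There N7-C1 and N4-C9 form, as in `C[N:7]=[N+:8]=[N-:4].N#Cc1cccc([C:9]#[CH:1])c1>>C[n:7]1[n:8][n:4][c:9](-c2cccc(C#N)c2)[cH:1]1`, and the product is `Cn1cc(-c2cccc(C#N)c2)nn1`.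

What separates the two products? Each holds a ring of five atoms, with N7, N8, N4, C9 and C1 as its members, and the former triple bond between C9 and C1 stands inside that ring. The methyl group stays on N7, and the aryl ring stays on C9. C9 and its aryl ring stand next to the methylated N7 in one product and next to N4 in the other.

Which pairing should have the lower barrier? The forecaster reasoned that the azide would be the electron-rich partner because the cyano group would pull on the aryl ring of the alkyne. It thought that the filled azide orbital would be largest on N7 and that the empty alkyne orbital would be largest on C1. Matching those two ends would join N7 to C1 and N4 to C9. The forecaster argued that on the rival path the methyl group and the aryl ring would have to approach each other across the forming N7-C9 bond. It reasoned that this approach would raise the barrier of that path. The forecaster judged that both effects would be small. The forecaster expected that the substituted carbon at terminal nitrogen path would have the lower barrier.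

Here the level is ωB97M-V/def2-TZVP//B3LYP-D3(BJ)/def2-SVP in the gas phase, energies are told in electronic energy and a barrier is measured from the separated molecules, save where something else is named. The blind forecast that the substituted carbon at terminal nitrogen path would have the lower barrier does not hold: the barrier in electronic energy above the separated molecules at ωB97M-V/def2-TZVP//B3LYP-D3(BJ)/def2-SVP in the gas phase on the substituted carbon at terminal nitrogen path, 19.5 kcal/mol, and that on the substituted carbon at substituted nitrogen path, 18.7 kcal/mol, are about the same.

With the two barriers on the table, the next question concerns the bonds at each saddle point. For this comparison, the bond orders are of Wiberg's kind, in the IAO basis, at B3LYP-D3(BJ)/def2-SVP.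

Start with the pairing of the substituted carbon and the substituted nitrogen, where the bonds to watch are N7-C9 and N4-C1. N7-C9 has covered 20% of the way to its product bond order at the transition state of the substituted carbon at substituted nitrogen path, and N4-C1 has covered 24% of the way to its product bond order. Does either of the two bonds stand out on this path? N4-C1 and N7-C9 are about equally far along at the transition state of the substituted carbon at substituted nitrogen path.

The rival pairing puts the same question to N7-C1 and N4-C9. N7-C1 has covered 23% of the way to its product bond order at the transition state of the substituted carbon at terminal nitrogen path, and N4-C9 has covered 20% of the way to its product bond order. The answer on this path comes in the same form: N7-C1 and N4-C9 are about equally far along at the transition state of the substituted carbon at terminal nitrogen path.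

Where on the way from the separated molecules to the ring do the saddle points lie? The transition state is early in both paths.

Can the two saddle points be told apart by the way their bonds have changed? The two paths are about the same in the mean share of their change in bond order that the two forming bonds have made and the synchronicity, all at the transition state.

That brings the text back to the energies of the two saddle points, now set directly against each other. In the calculation, the barrier in electronic energy above the separated molecules at ωB97M-V/def2-TZVP//B3LYP-D3(BJ)/def2-SVP in the gas phase of the substituted carbon at substituted nitrogen path and that of the substituted carbon at terminal nitrogen path lie 0.8 kcal/mol apart, which counts as about the same. The substituted carbon at substituted nitrogen path and the substituted carbon at terminal nitrogen path lie too close to name a winner.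

What of the two ring products themselves, each set against the separated azide and alkyne? At the far end of the two paths, the reaction energy in electronic energy between the separate, relaxed molecules of the two sides at ωB97M-V/def2-TZVP//B3LYP-D3(BJ)/def2-SVP in the gas phase on the substituted carbon at terminal nitrogen path, -77.1 kcal/mol, is lower than that on the substituted carbon at substituted nitrogen path, -74.2 kcal/mol.

One further pair of barriers remains, taken from the method that gave the geometries. The pairing of the substituted carbon with the substituted nitrogen has a 13.1 kcal/mol barrier in electronic energy above the separated molecules at B3LYP-D3(BJ)/def2-SVP in the gas phase on the substituted carbon at substituted nitrogen path. Beside it stands a 14.1 kcal/mol barrier in electronic energy above the separated molecules at B3LYP-D3(BJ)/def2-SVP in the gas phase on the substituted carbon at terminal nitrogen path.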